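In `C[C@:1]1([CH:2]=O)[CH:9]=[CH:3][CH:8]=[C:6]1F>>C[C:1]1=[CH:9][CH:3]=[CH:8][C@@:6]1(F)[CH:2]=O`, C2-C6 forms and C2-C1 breaks. As drawn, from left to right, this step is a [1,5]-sigmatropic shift of an acyl group around a cyclopentadiene ring.

What has to change in the drawing? C2 is the formyl carbon. In the reactant it stands on C1, the ring carbon that also bears the methyl group, and C6 is the ring carbon that bears the fluorine. C1 and C6 are neighbours in a ring of five carbons, so the formyl group passes from one ring carbon to the adjacent one. In the product C6 carries both the fluorine and the formyl group, and C1 keeps the methyl group. The double bonds of the ring change places: C1-C9 rises to a double bond, C8-C3 rises to a double bond, C6-C8 drops to a single bond and C3-C9 drops to a single bond.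

Where do the energies come from? The saddle point between `C[C@:1]1([CH:2]=O)[CH:9]=[CH:3][CH:8]=[C:6]1F` and `C[C:1]1=[CH:9][CH:3]=[CH:8][C@@:6]1(F)[CH:2]=O` and the minima on both sides were optimised at B3LYP-D3(BJ)/def2-SVP, in gas phase. Every other level named below is a single point on those geometries. Two questions stay open. How high is the barrier for the passage of C2 from C1 to C6, and how far does its number differ from level to level? What follows is electronic energy at B3LYP-D3(BJ)/def2-SVP in the gas phase, with each barrier counted from the reactant at its lowest located minimum, wherever nothing else is named.

What does each of the other levels do to the barrier? Begin with B3LYP-D3(BJ)/6-31G(d). From B3LYP-D3(BJ)/def2-SVP to B3LYP-D3(BJ)/6-31G(d)//B3LYP-D3(BJ)/def2-SVP the barrier, counted from the reactant at its lowest located minimum, moves by 0.1 kcal/mol: the two values count as about the same; both barriers are in electronic energy in the gas phase.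

Then take M06-2X/6-311+G(d,p). From B3LYP-D3(BJ)/def2-SVP to M06-2X/6-311+G(d,p)//B3LYP-D3(BJ)/def2-SVP the barrier, counted from the reactant at its lowest located minimum, moves by 0.7 kcal/mol: the two values count as about the same; both barriers are in electronic energy in the gas phase. From B3LYP-D3(BJ)/def2-SVP to M06-2X/def2-TZVP//B3LYP-D3(BJ)/def2-SVP the barrier, counted from the reactant at its lowest located minimum, moves by 0.9 kcal/mol: the two values count as about the same; both barriers are in electronic energy in the gas phase.

The remaining two levels are ωB97X-D/6-311+G(d,p) and ωB97X-D/def2-SVP. From B3LYP-D3(BJ)/def2-SVP to ωB97X-D/6-311+G(d,p)//B3LYP-D3(BJ)/def2-SVP the barrier, counted from the reactant at its lowest located minimum, rises by 1.1 kcal/mol; both barriers are in electronic energy in the gas phase. From B3LYP-D3(BJ)/def2-SVP to ωB97X-D/def2-SVP//B3LYP-D3(BJ)/def2-SVP the barrier, counted from the reactant at its lowest located minimum, rises by 1.8 kcal/mol; both barriers are in electronic energy in the gas phase.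

How high, then, is the barrier itself? In the calculation, on the geometries optimised at B3LYP-D3(BJ)/def2-SVP, the saddle point's and those of the minima on both sides, the barrier in electronic energy above the reactant at its lowest located minimum in the gas phase comes to 16.6 kcal/mol at B3LYP-D3(BJ)/def2-SVP, 16.5 kcal/mol at B3LYP-D3(BJ)/6-31G(d), 15.9 kcal/mol at M06-2X/6-311+G(d,p), 15.7 kcal/mol at M06-2X/def2-TZVP, 17.7 kcal/mol at ωB97X-D/6-311+G(d,p) and 18.4 kcal/mol at ωB97X-D/def2-SVP.

What of the two ends of the path, the reactant with the formyl group on C1 and the product with it on C6? The calculation puts a 3.1 kcal/mol reaction energy between the reactant and the product, each at its lowest located minimum, in electronic energy at B3LYP-D3(BJ)/def2-SVP in the gas phase on this step. In the same order of levels, next stands a 2.3 kcal/mol reaction energy between the reactant and the product, each at its lowest located minimum, in electronic energy at B3LYP-D3(BJ)/6-31G(d)//B3LYP-D3(BJ)/def2-SVP in the gas phase. Then comes a 2.3 kcal/mol reaction energy between the reactant and the product, each at its lowest located minimum, in electronic energy at M06-2X/6-311+G(d,p)//B3LYP-D3(BJ)/def2-SVP in the gas phase. After that stands a 2.3 kcal/mol reaction energy between the reactant and the product, each at its lowest located minimum, in electronic energy at M06-2X/def2-TZVP//B3LYP-D3(BJ)/def2-SVP in the gas phase. The next value is a 2.2 kcal/mol reaction energy between the reactant and the product, each at its lowest located minimum, in electronic energy at ωB97X-D/6-311+G(d,p)//B3LYP-D3(BJ)/def2-SVP in the gas phase. The series ends with a 3.7 kcal/mol reaction energy between the reactant and the product, each at its lowest located minimum, in electronic energy at ωB97X-D/def2-SVP//B3LYP-D3(BJ)/def2-SVP in the gas phase.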